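Look at the step as drawn: `C=CC[N:4]=[N+:8]=[N-:7].c1cc([C:5]#[CH:3])co1>>C=CC[n:4]1[n:8][n:7][cH:3][c:5]1-c1ccoc1`.

Start with what sits on the reacting atoms. Partner A is `C=CC[N:4]=[N+:8]=[N-:7]`, which bears N4, N7 and N8, and partner B is `[CH:3]#[C:5]c1ccoc1`, which bears C3 and C5. N4 carries the allyl group, N8 stands in the middle of the nitrogen chain with a formal positive charge, and N7 at the far end has a formal negative charge. On the other molecule, C5 carries the furan ring and C3 carries a hydrogen. Which bonds have to form? You need two: N4-C5 and N7-C3. The product has a five-membered ring of three nitrogens and two carbons, with the allyl group and the furan ring as its substituents.

As drawn, from left to right, this step is a 1,3-dipolar cycloaddition of an azide to an alkyne.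

From the structures alone, what would you expect? The forecaster reasoned that the furan ring would push electron density toward C3. The forecaster judged that N7 would be the electrophilic end of the azide. The forecaster concluded that N7-C3 should stand further along than N4-C5 at the transition state. Both forming bonds were expected to be long contacts there, with N7-C3 the shorter of the two. The forecaster thought that reaching the substituted carbon C5 from N4 would add to the barrier.

Now go to the saddle point itself. How long are the two contacts there? The optimised structure has lengths of 2.24 Å for N4-C5 and 2.12 Å for N7-C3 at the transition state. For the contact at N4, the forecast of 2.30 Å for N4-C5 turned out 0.06 Å too long, which counts as a hit. The forecast of 2.15 Å for N7-C3 turned out 0.03 Å too long, which counts as a hit.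

How far has each bond come? Bond orders are Wiberg bond orders in the IAO basis and charges are IAO charges, at B3LYP-D3(BJ)/def2-SVP. The saddle point carries N4-C5 with a bond order of 0.25 at the transition state and N7-C3 with a bond order of 0.33. The bonds of the azide chain and the alkyne stand at N4-N8 with a bond order of 1.46, N8-N7 with a bond order of 2.10 and C5-C3 with a bond order of 2.48. Now set the forming bonds against the finished ring: N4-C5 has made 20% of its change in bond order, and N7-C3 has made 24% of its change in bond order. The same structure has a synchronicity of 0.91 at the transition state. On the relative progress of the two new bonds, the blind forecast that N7-C3 would be further along than N4-C5 at the transition state does not hold: at the transition state, N7-C3 and N4-C5 are about equally far along.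

Where does this point lie on the path? The saddle point is early, and the path runs in one stage.

So how high is the climb? Here the level is ωB97M-V/def2-TZVP//B3LYP-D3(BJ)/def2-SVP in the gas phase, energies are told in electronic energy and a barrier is measured from the complex of the two partners, save where something else is named. The calculation gives a 22.9 kcal/mol barrier at ωB97M-V/def2-TZVP//B3LYP-D3(BJ)/def2-SVP in the gas phase, in electronic energy, above the complex of the two partners. The blind forecast of 24.0 kcal/mol for the barrier in electronic energy above the complex of the two partners at ωB97M-V/def2-TZVP//B3LYP-D3(BJ)/def2-SVP in the gas phase turned out 1.1 kcal/mol too high, which counts as a hit.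

What does it cost to bend each partner into shape? The electronic distortion energy of partner A at B3LYP-D3(BJ)/def2-SVP in the gas phase, 19.2 kcal/mol, is larger than that of partner B, 8.2 kcal/mol. Once bent, the two partners meet with an electronic interaction energy of -14.6 kcal/mol between the two distorted partners at the transition state at B3LYP-D3(BJ)/def2-SVP in the gas phase.

And where does the step end? It ends with a -70.2 kcal/mol reaction energy at ωB97M-V/def2-TZVP//B3LYP-D3(BJ)/def2-SVP in the gas phase, in electronic energy, between the minima at the two ends of the path.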